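`C[CH:5]=[N+:1]=[N-:4].CS[C:7]1=[CH:6]C(=O)C=CC1=O`

A ring of five atoms, C5, N1, N4, C7 and C6, is where the bonds change in this step: `C[CH:5]=[N+:1]=[N-:4].CS[C:7]1=[CH:6]C(=O)C=CC1=O>>CS[C@:7]12C(=O)C=CC(=O)[C@H:6]1[C@@H:5](C)[N:1]=[N:4]2`.

The step drawn here, read from left to right, is a 1,3-dipolar cycloaddition of a diazo compound to an alkene.

Partner A is `C[CH:5]=[N+:1]=[N-:4]`, which bears N1, N4 and C5, and partner B is `CS[C:7]1=[CH:6]C(=O)C=CC1=O`, which bears C6 and C7.

What has to happen on the drawn structures? C5-C6 and N4-C7 are the two bonds that form. C5-N1 drops to a single bond, and so does C6-C7. C5 carries a methyl group and a hydrogen. C6 carries a hydrogen, C7 carries the sulfur of the methylthio group, and each of these two ring carbons stands next to a carbonyl group. This leaves several questions open. Do the two new bonds form in one go, and in what order? Which partner hands over electrons? What does it cost to bend each partner into shape?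

Start with the geometry of the saddle point. The optimised structure, with a single imaginary frequency of 403i cm-1, has 2.11 Å for C5-C6 and 2.40 Å for N4-C7 at the transition state. The path closes with a C5-C6 distance of 1.56 Å at the product end of the path and an N4-C7 distance of 1.52 Å.

How far has each bond come? By bond order is meant the Wiberg bond order in the IAO basis, by charge the IAO charge, at B3LYP-D3(BJ)/def2-SVP. C5-C6 has made 43% of its change in bond order at the transition state, and N4-C7 has made 24% of its change in bond order. The other bonds of the ring show a bond order of 1.23 for C5-N1, a bond order of 1.38 for C6-C7 and a bond order of 2.29 for N1-N4.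

What is the sequence along the path? Along the path the bonds change in one stage, and along the path C5-C6 changes before N4-C7. Where does the saddle point lie between the two ends? In the calculation, the saddle point is early.

Which way do the electrons go? Partner A has given up 0.22 e of charge at the transition state, and partner B has taken up 0.22 e of charge at the transition state.

Now the energies: unless something else is named, barriers are counted from the separated molecules and given in free energy (low modes after Grimme, 1 atm), in the gas phase, at ωB97M-V/def2-TZVP//B3LYP-D3(BJ)/def2-SVP.

What does the bending cost? The electronic distortion energy of partner A at B3LYP-D3(BJ)/def2-SVP in the gas phase, 18.9 kcal/mol, is larger than that of partner B, 8.0 kcal/mol. Set against this cost stands an electronic interaction energy of -26.0 kcal/mol between the two distorted partners at the transition state at B3LYP-D3(BJ)/def2-SVP in the gas phase.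

How high is the step, and where does it end? The climb comes out as a 19.9 kcal/mol barrier in free energy (low modes after Grimme, 1 atm) above the separated molecules at ωB97M-V/def2-TZVP//B3LYP-D3(BJ)/def2-SVP in the gas phase. The far side of the path brings a -16.8 kcal/mol reaction energy in free energy (low modes after Grimme, 1 atm) between the separate, relaxed molecules of the two sides at ωB97M-V/def2-TZVP//B3LYP-D3(BJ)/def2-SVP in the gas phase.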